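In `C=[C:2]1[C-:8](C)[C@H:5](C)[N@H+:7]1N>>C=[C:2](/[C:8](C)=[CH:5]\C)[NH:7]N`, N7-C5 breaks and C8-C5 rises to a double bond. A carbon-nitrogen bond breaks and a carbon-carbon single bond becomes a double bond: this pattern the step shares with the other members of its class, steps that start from one molecule, all from a public data set, all recomputed at one level. Of a structure only the changing bonds, and which of them have an atom in common, decide on membership; 10 non-hydrogen atoms is the largest member's size.

The reactant is a four-membered ring with one nitrogen and three carbons; going round it, the atoms are C2, C8, C5 and N7. It carries two formal charges on one neutral molecule: plus on N7, minus on C8. N7 holds one hydrogen and an amino group besides its two ring bonds. C8 holds a methyl group and no hydrogen. C5 holds a methyl group and one hydrogen. C2 has no hydrogen and holds a methylene group outside the ring through a carbon-carbon double bond. The product is an open chain, with both formal charges gone, and new in it is the double bond between C8 and C5, which stands next to the methylene double bond on C2 as a diene. C5 now bears its methyl group, one hydrogen and that double bond; C8 bears its methyl group and that double bond; N7 is a neutral nitrogen with one hydrogen, bonded to C2 and to the amino group.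

In this class one molecule passes through the saddle point; its barriers here are measured from the minimum at the reactant end of the path, at B3LYP-D3(BJ)/def2-SVP, on that level's own geometries and harmonic frequencies, the gas ideal at 1 atm, 298.15 K. Three terms lead from the electronic barrier to the free energy of activation: zero-point energy, thermal enthalpy, and minus the temperature times the entropy, each as a change. This step's barrier is 13.1 kcal/mol in electronic energy and 12.5 kcal/mol in free energy: a correction of -0.6 kcal/mol. Among 74 steps of this class the correction runs from -1.6 kcal/mol to -0.5 kcal/mol in four cases of five, with -1.0 kcal/mol as its median; the step told here lies inside that range. On a further step of the class take 1.0 kcal/mol off the electronic barrier and keep a margin of 0.6 kcal/mol: that held in at least four of five counted steps. Here: 13.1 kcal/mol less 1.0 kcal/mol leaves 12.1 kcal/mol, against 12.5 kcal/mol computed: 0.4 kcal/mol apart, inside the margin.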